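Student: What sits at the reacting atoms of this step, and what does each side look like?

Tutor: Take the groups as drawn in the reaction: `[CH:4]#[N+:8][NH-:6].C[C:9]#[C:5]C#N>>C[c:9]1[cH:4][n:8][nH:6][c:5]1C#N`.

The step drawn here, read from left to right, is a 1,3-dipolar cycloaddition of a nitrile imine to an alkyne.

On the left, the nitrile imine `[CH:4]#[N+:8][NH-:6]` is a chain of three atoms. C4 carries one hydrogen and a triple bond to N8, N8 carries the formal positive charge, and N6 carries one hydrogen and the formal negative charge. The alkyne `C[C:9]#[C:5]C#N` has its triple bond between C9 and C5, with a methyl group on C9 and a cyano group on C5. On the right stands one neutral molecule, `C[c:9]1[cH:4][n:8][nH:6][c:5]1C#N`, a ring of five atoms with two neighbouring nitrogens. Two bonds are new, C4-C9 and N6-C5, and neither formal charge remains on N8 or N6. C4-N8 and C9-C5, both triple on the left, are ring bonds on the right.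

Each reaction energy is taken between the separate, relaxed molecules of the two sides; all energies are electronic energies in the gas phase; the geometries come from B3LYP-D3(BJ)/def2-SVP and stay the same at both levels. From M06-2X/def2-TZVP to ωB97M-V/def2-TZVP this step's reaction energy goes from -103.9 kcal/mol to -107.9 kcal/mol, a shift of -4.0 kcal/mol. Within the class, over 384 counted steps, the same change of level shifts the reaction energy by -4.0 kcal/mol in the median, by -5.1 kcal/mol to -3.1 kcal/mol in eight of ten; among those counted, this step lies inside that span. For a further step of this class, take 4.0 kcal/mol off its reaction energy at M06-2X/def2-TZVP to estimate the one at ωB97M-V/def2-TZVP, usually to within 1.1 kcal/mol (how far the span above reaches from its median); the margin tells how well the one level can stand in for the other in this class, not how accurate either is. Worked on this step, -103.9 kcal/mol less 4.0 kcal/mol makes -107.9 kcal/mol: the value at ωB97M-V/def2-TZVP, to the tenth.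

How often such an estimate holds was counted on some computed cases of the class; for further cases it may hold less often.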